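`CO/[CH:7]=[CH:6]\[CH:8]=[CH2:9].N#C[C:5]#[CH:1]>>CO[C@@H:7]1[CH:6]=[CH:8][CH2:9][CH:1]=[C:5]1C#N`

`N#C/[CH:7]=[CH:6]\[CH:8]=[CH2:9].N#C[C:5]#[CH:1]>>N#C[C@H:7]1[CH:6]=[CH:8][CH2:9][CH:1]=[C:5]1C#N`

As drawn, from left to right, either reaction is a Diels-Alder reaction with an alkyne as the dienophile.

The two reactions differ in one group: C7 carries a methoxy group in the methoxy member and a cyano group in the cyano member. Each diene is a chain of four carbons, C7, C6, C8 and C9, with the double bonds C6-C7 and C9-C8 joined through C8-C6, and with C9 as a terminal methylene. The partner in both members is the same alkyne, with a triple bond C1-C5, a hydrogen on C1 and a cyano group on C5. Two bonds form in both members: C9-C1 and C7-C5. No bond breaks outright; C6-C7 and C9-C8 drop to single bonds, C8-C6 rises to a double bond, and C1-C5 drops to a double bond. The varied group sits directly on C7, an atom of the new bond C7-C5, and C5 at the other end of that bond bears the alkyne's cyano group. Each product is a six-membered carbon ring of C7, C6, C8, C9, C1 and C5, with double bonds C8-C6 and C1-C5, a methylene at C9, and C7 drawn as a stereocentre bearing a hydrogen and the varied group. The methoxy member's product has a methoxy group and a cyano group on the neighbouring ring atoms C7 and C5; the cyano member's has two cyano groups there.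

No lower barrier is named where the two lie within 1.0 kcal/mol; every barrier below is an electronic energy in the gas phase; either member's barrier starts from the separated molecules; the geometries come from B3LYP-D3(BJ)/def2-SVP for both levels. The methoxy member comes to a barrier of 20.4 kcal/mol at B3LYP/def2-SVP, the cyano member to one of 25.4 kcal/mol: the two lie 5.0 kcal/mol apart, and the methoxy member has the lower barrier. At B3LYP-D3(BJ)/def2-SVP one finds a barrier of 11.8 kcal/mol for the methoxy member and of 17.3 kcal/mol for the cyano member; the gap is 5.5 kcal/mol, and the lower barrier is the methoxy member's. With the change of level the methoxy member's barrier moves by -8.6 kcal/mol and the cyano member's by -8.1 kcal/mol; taken as the cyano member's barrier less the methoxy member's, the gap is +5.0 kcal/mol at B3LYP/def2-SVP and +5.5 kcal/mol at B3LYP-D3(BJ)/def2-SVP, a move of 0.5 kcal/mol. Among 67 counted pairs that 89 reactions of the class form, a barrier's move has a median size of 8.7 kcal/mol, a gap's move one of 0.3 kcal/mol, and eight of ten gaps move by no more than 0.9 kcal/mol; of the 44 pairs whose gap is called at B3LYP/def2-SVP, the order at B3LYP-D3(BJ)/def2-SVP is the same in 41, the reverse in none and too close to call in 3; this pair is among those counted. When a further pair of the class is taken up, the estimate of the gap at B3LYP-D3(BJ)/def2-SVP is the gap at B3LYP/def2-SVP, to within 0.9 kcal/mol in eight cases of ten; a single barrier is another matter: its median move, 8.7 kcal/mol, is at least twice the gap's, 0.3 kcal/mol; the 0.9 kcal/mol comes from the spread of the gaps' moves and says nothing of the error of either level. For this pair the gap's move is 0.5 kcal/mol: within the 0.9 kcal/mol that covers eight cases of ten; the order of the two holds, with the methoxy member the lower at B3LYP/def2-SVP as at B3LYP-D3(BJ)/def2-SVP.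

How often such an estimate holds was counted on some computed cases of the class; for further cases it may hold less often.

Outside that comparison, on the same geometries, the more reliable ωB97M-V/def2-TZVP gives barriers of 19.5 kcal/mol for the methoxy member and 24.2 kcal/mol for the cyano member.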